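The ring of reacting atoms at the saddle point has five members, and they come from the two molecules on the left of `FC(F)(F)c1cccc([C:5]#[N+:6][O-:4])c1.C[C:1]#[CH:9]>>C[c:1]1[c:5](-c2cccc(C(F)(F)F)c2)[n:6][o:4][cH:9]1`. Three of them, C5, N6 and O4, form the chain of `[O-:4][N+:6]#[C:5]c1cccc(C(F)(F)F)c1`: C5 carries the benzene ring with its trifluoromethyl group, N6 carries the formal positive charge and O4 the formal negative one. The other two, C1 and C9, are the alkyne carbons of `[CH:9]#[C:1]C`: C1 bears the methyl group and C9 bears a hydrogen. As drawn, from left to right, this step is a 1,3-dipolar cycloaddition of a nitrile oxide to an alkyne.

Reading the product `C[c:1]1[cH:9][o:4][n:6][c:5]1-c1cccc(C(F)(F)F)c1` against the two reactants, two bonds form, C5-C1 and O4-C9, and they close a five-membered ring of C1, C5, N6, O4 and C9. In that ring the methyl group stands on C1, the benzene ring stands on C5, and C9 with its hydrogen is bonded to O4. C5-N6 and C1-C9, triple bonds as drawn on the left, are ring bonds of the product. The saddle point and the minima on both sides were optimised at B3LYP-D3(BJ)/def2-SVP, and every other level below is a single point on those geometries. How high does the saddle point stand above the two reactants? What number does each other level give for this same saddle point, and how far does that number stand from the one at the level of the geometry? What does each level give for the whole step?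

Unless the sentence names something else, read every energy as electronic energy at B3LYP-D3(BJ)/def2-SVP in the gas phase and every barrier as measured from the separated molecules. The optimised saddle point has a barrier of 12.9 kcal/mol at B3LYP-D3(BJ)/def2-SVP in the gas phase, in electronic energy, above the separated molecules. Exchanging the basis set on the same structures yields a barrier of 10.9 kcal/mol at B3LYP-D3(BJ)/6-31G(d)//B3LYP-D3(BJ)/def2-SVP in the gas phase, in electronic energy, above the separated molecules. A second functional on that basis set gives a barrier of 16.5 kcal/mol at M06-2X/6-31G(d)//B3LYP-D3(BJ)/def2-SVP in the gas phase, in electronic energy, above the separated molecules. A third functional, on the basis set of the optimisation, comes to a barrier of 13.3 kcal/mol at PBE0-D3(BJ)/def2-SVP//B3LYP-D3(BJ)/def2-SVP in the gas phase, in electronic energy, above the separated molecules.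

Now the reaction energies. For the whole step, the optimised minima have a reaction energy of -79.1 kcal/mol at B3LYP-D3(BJ)/def2-SVP in the gas phase, in electronic energy, between the separate, relaxed molecules of the two sides. Single points on those minima give a reaction energy of -83.0 kcal/mol at B3LYP-D3(BJ)/6-31G(d)//B3LYP-D3(BJ)/def2-SVP in the gas phase, in electronic energy, between the separate, relaxed molecules of the two sides and, with the second functional, a reaction energy of -86.4 kcal/mol at M06-2X/6-31G(d)//B3LYP-D3(BJ)/def2-SVP in the gas phase, in electronic energy, between the separate, relaxed molecules of the two sides. The third functional yields a reaction energy of -86.8 kcal/mol at PBE0-D3(BJ)/def2-SVP//B3LYP-D3(BJ)/def2-SVP in the gas phase, in electronic energy, between the separate, relaxed molecules of the two sides.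

How far does each single-point barrier stand from the one at the level of the geometry? Taking the levels in the same order, from B3LYP-D3(BJ)/def2-SVP to B3LYP-D3(BJ)/6-31G(d)//B3LYP-D3(BJ)/def2-SVP the barrier, counted from the separated molecules, falls by 2.0 kcal/mol; both barriers are in electronic energy in the gas phase. For the second functional, from B3LYP-D3(BJ)/def2-SVP to M06-2X/6-31G(d)//B3LYP-D3(BJ)/def2-SVP the barrier, counted from the separated molecules, rises by 3.6 kcal/mol; both barriers are in electronic energy in the gas phase. For the third, from B3LYP-D3(BJ)/def2-SVP to PBE0-D3(BJ)/def2-SVP//B3LYP-D3(BJ)/def2-SVP the barrier, counted from the separated molecules, moves by 0.4 kcal/mol: the two values count as about the same; both barriers are in electronic energy in the gas phase. Outside that comparison, ωB97M-V/def2-TZVP, which benchmarks usually find more accurate, gives this step a reaction energy of -82.4 kcal/mol on the same geometries. ωB97M-V/def2-TZVP also gives this step a barrier of 16.7 kcal/mol, though it may overshoot there.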